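The groups on the reacting atoms are the things to read off `CCC(=O)[C:6]#[N+:2][S-:8].CC(C)(C)[C:5]#[CH:3]>>CCC(=O)[c:6]1[n:2][s:8][cH:3][c:5]1C(C)(C)C`. The step drawn here, read from left to right, is a 1,3-dipolar cycloaddition of a nitrile sulfide to an alkyne.

In the nitrile sulfide `CCC(=O)[C:6]#[N+:2][S-:8]`, C6 carries a propanoyl group: a ketone carbonyl stands directly on C6, with an ethyl chain on its far side. C6 is drawn with a triple bond to N2, and N2 is bonded to S8. N2 bears a formal plus charge and has no substituent beyond those two neighbours. S8 bears a formal minus charge and is bonded to N2 alone. In the alkyne `[CH:3]#[C:5]C(C)(C)C`, C5 and C3 share the triple bond. C5 carries a tert-butyl group, three methyl groups on one carbon, and C3 is the terminal carbon with its single hydrogen.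

Two bonds form. C6-C5 joins the acyl-bearing carbon of the nitrile sulfide to the alkyne carbon that holds the tert-butyl group. S8-C3 joins the sulfur to the terminal alkyne carbon. C6-N2 and C5-C3 stay in place as bonds, and neither is drawn triple on the right-hand side. The propanoyl group and the tert-butyl group keep all their own bonds, and the formal charges on N2 and S8 are gone from the drawn product. New in `CCC(=O)[c:6]1[n:2][s:8][cH:3][c:5]1C(C)(C)C` is a five-membered isothiazole ring of C6, N2, S8, C3 and C5: C6 holds the propanoyl group, the neighbouring C5 holds the tert-butyl group, and C3 holds its hydrogen and now bonds to S8.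

Electronic energies in the gas phase, barriers from the separated molecules; both levels on geometries from B3LYP-D3(BJ)/def2-SVP. From M06-2X/def2-TZVP to ωB97M-V/def2-TZVP this step's barrier goes from 15.5 kcal/mol to 13.6 kcal/mol: by -1.9 kcal/mol. The 322 steps of its class computed alike show -1.8 kcal/mol in the median for that change, eight of ten between -2.5 kcal/mol and -1.2 kcal/mol: this step lies inside that span. A next step of this class computed alike: its barrier at M06-2X/def2-TZVP plus the class's median, give or take 0.7 kcal/mol, is what to expect at ωB97M-V/def2-TZVP: it held in eight of ten or more of these steps. For this step the sum is 13.7 kcal/mol and the barrier at ωB97M-V/def2-TZVP 13.6 kcal/mol: 0.1 kcal/mol apart, within the allowance; taken as it is, the barrier at M06-2X/def2-TZVP misses that at ωB97M-V/def2-TZVP by 1.9 kcal/mol; this step is itself among the 322 steps counted.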